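Notes on this step, substituents to start with. The left partner, `O=[C:3]=[CH:5]F`, carries one fluorine and one hydrogen on C5, and C5 is double bonded to the ketene carbon C3. The right partner, `O=[C:4]=[CH:7]C(F)(F)F`, carries a trifluoromethyl group and one hydrogen on C7, and C7 is double bonded to the ketene carbon C4. So fluorine sits directly on a reacting atom in the left partner. In the right partner the three fluorines sit on the group's own carbon, which is bonded to C7. C3 and C4 each carry an oxygen and no substituent. The whole reaction as drawn: `O=[C:3]=[CH:5]F.O=[C:4]=[CH:7]C(F)(F)F>>O=[C:3]1[C@H:5](F)[C:4](=O)[C@@H:7]1C(F)(F)F`. The step drawn here, read from left to right, is a [2+2] cycloaddition of two ketenes to a cyclobutane-1,3-dione.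

Four carbons react, two from each ketene, and the pairing is crossed: each substituted carbon bonds to the ketene carbon of the other molecule. C5-C4 forms. C3-C7 forms. Two bonds form, and nothing breaks as drawn. C5-C3 drops to a single bond. C7-C4 drops to a single bond. The carbon-oxygen double bonds are drawn on both sides of the arrow, at C3 and at C4.

New in the product is a four-membered carbocycle, closed by those two new bonds, with C3 and C4 opposite each other as ring carbonyl carbons and C5 and C7 opposite each other. C5 keeps its fluorine and hydrogen, C7 keeps its trifluoromethyl group and hydrogen, and both are now drawn as stereocentres.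

Counted from the separated molecules: electronic energies, gas phase, geometries from B3LYP-D3(BJ)/def2-SVP throughout. At B3LYP-D3(BJ)/def2-SVP this step's barrier is 9.9 kcal/mol, at ωB97M-V/def2-TZVP 14.1 kcal/mol: a move by +4.2 kcal/mol. For that change the class's median is +4.6 kcal/mol over 99 steps computed alike; eight of ten lie between +3.6 kcal/mol and +5.9 kcal/mol; this step lies inside that span. Add the class's median to a barrier at B3LYP-D3(BJ)/def2-SVP: in eight of ten or more of these steps the sum lay within 1.3 kcal/mol of the barrier at ωB97M-V/def2-TZVP; on a next step of the class allow for as much. On this step itself 9.9 kcal/mol with the median added gives 14.5 kcal/mol, 0.4 kcal/mol from the 14.1 kcal/mol at ωB97M-V/def2-TZVP: within that allowance.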